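Which bonds have to be made and broken in `CC(C)[C:10]#[N+:3][N-:5][C:8](C)=[C:2](C)[CH3:6]>>CC(C)/[CH:10]=[N:3]/[N:5]=[C:8](/C)[C:2](C)=[CH2:6]`, and what stands on each side of this step?

Two bonds are marked as drawn: H6-C10 forms and H6-C6 breaks. Without labels, the left side is `CC(C)=C(C)[N-][N+]#CC(C)C` and the right side is `C=C(C)/C(C)=N\N=C\C(C)C`. As drawn, from left to right, this step is a [1,6] shift of hydrogen from a methyl group, cis to the dipole on the far carbon of the vinyl group, to the nitrile carbon of an N-vinyl nitrile imine, giving an azine. This shift is one of two rival steps of this nitrile imine, and this calculation does not show it to beat the other, ring closure to a 4H-pyrazole.

On the left stands the nitrile imine, an open chain with two formal charges: a plus on N3 and a minus on N5. Its nitrile carbon C10 carries an isopropyl group and no hydrogen, and N3-C10 is drawn as a triple bond. C6 is the carbon of a methyl group on C2, and H6 is one of its three hydrogens. C8 and C2 each carry a further methyl group, and C2-C8 is drawn as a double bond. On the right stands the azine, a molecule with no formal charges and an isomer of the nitrile imine: there is one molecule on each side, made of the same atoms. C10 now carries the former H6, and N3-C10 is drawn as a double bond. C8-N5 rises to a double bond. C2-C8 drops to a single bond. C6-C2 rises to a double bond, and C6 becomes a methylene end with two hydrogens. The chain from C6 through C2, C8, N5 and N3 to C10 holds six atoms.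

In this class one molecule becomes another; a single level serves throughout, B3LYP-D3(BJ)/def2-SVP in the gas phase, for geometries and harmonic frequencies too; a reaction energy here is the product side's energy less the reactant side's, taken between the reactant and the product, each at its lowest located minimum. The electronic reaction energy of this step, -20.0 kcal/mol, becomes -19.7 kcal/mol with zero-point energy: the correction amounts to +0.3 kcal/mol. The correction is a change in zero-point energy, the energy that every vibration keeps even at absolute zero: as many molecules leave as entered, and what changes is how stiff the vibrations are. Whatever the class, over 17,607 computed steps in which one molecule becomes another, the largest with 26 non-hydrogen atoms, the middle one of the corrections is 0.0 kcal/mol; four in five stay between -0.9 kcal/mol and +1.9 kcal/mol; for any such step of a class not counted here the rule by the count of molecules lets the electronic reaction energy stand as the estimate; margin 1.9 kcal/mol. The 99 steps counted for this class have their median correction at +0.7 kcal/mol, and four in five of the corrections lie between +0.3 kcal/mol and +1.0 kcal/mol; this step lies at the lower end of that range. The class's rule gives a further step's reaction energy with zero-point energy as its electronic reaction energy plus 0.7 kcal/mol, and its margin is 0.4 kcal/mol, that range's farthest reach from its median, which covers at least four in five of the counted steps; it is the correction's spread that the margin measures: how accurate the reaction energy is at this level is another matter; 0.4 kcal/mol on a median correction of 0.7 kcal/mol: more than half: what the class adds for a further step is the direction of the correction more than a number. Worked on this step, the rule by the count of molecules keeps -20.0 kcal/mol; the calculation has -19.7 kcal/mol; the two lie 0.3 kcal/mol apart, inside the count's margin of 1.9 kcal/mol. With the class known, -20.0 kcal/mol plus 0.7 kcal/mol comes to -19.3 kcal/mol, which leaves 0.4 kcal/mol to the computed -19.7 kcal/mol, inside the class's margin of 0.4 kcal/mol; the nearer estimate is the one by the count of molecules. On the same geometries the more reliable ωB97M-V/def2-TZVP gives this step an electronic reaction energy of -27.9 kcal/mol.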